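`N#C[C:6]1=[C:8](C#N)[C@H:11]2[CH2:10][CH2:1][C@@H:9]1[CH:7]=[C:2]2Br`

C11 and C9 are the two bridgehead carbons, joined to each other through the methylene carbons C10 and C1. C11 is bonded to C8, which bears a cyano group, and to C2, which bears the bromine. C9 is bonded to C6, which bears the second cyano group, and to C7, which bears a hydrogen. C6 and C8 share one double bond, and C7 and C2 share the other.

What does the step do to this frame? It runs as `N#C[C:6]1=[C:8](C#N)[C@H:11]2[CH2:10][CH2:1][C@@H:9]1[CH:7]=[C:2]2Br>>N#C[c:6]1[c:8](C#N)[cH:11][c:2](Br)[cH:7][cH:9]1.[CH2:10]=[CH2:1]`. As drawn, from left to right, this step is a retro-Diels-Alder loss of an alkene from a bicyclooctadiene to an arene. C11-C10 and C9-C1 break, and C1-C10 rises to a double bond. The remaining ring leaves as an arene carrying both cyano groups and the bromine.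

What might one foresee from the drawing alone? The forecaster reasoned that the gain of the arene would drive the step. The forecaster argued that the cyano groups would gain conjugation with the ring. It concluded that the reaction would be clearly downhill in electronic energy. The forecaster expected the barrier to come from stretching both bridge bonds at once, before the forming ring could pay anything back. The forecaster thought that the two cyano groups would lower that barrier.

How high is the climb? Unless something else is named, an energy here is an electronic energy at ωB97M-V/def2-TZVP on geometries from B3LYP-D3(BJ)/def2-SVP in the gas phase and a barrier is counted from the reactant at its lowest located minimum. For this saddle point the calculation gives a 36.8 kcal/mol barrier at ωB97M-V/def2-TZVP//B3LYP-D3(BJ)/def2-SVP in the gas phase, in electronic energy, above the reactant at its lowest located minimum. The blind forecast of 37.0 kcal/mol for the barrier in electronic energy above the reactant at its lowest located minimum at ωB97M-V/def2-TZVP//B3LYP-D3(BJ)/def2-SVP in the gas phase turned out 0.2 kcal/mol too high, which counts as a hit.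

What happens to that figure when the kind of energy changes? The series opens with a 33.8 kcal/mol barrier at ωB97M-V/def2-TZVP//B3LYP-D3(BJ)/def2-SVP in the gas phase, in electronic energy with zero-point energy, above the reactant at its lowest located minimum. Next comes a 34.2 kcal/mol barrier at ωB97M-V/def2-TZVP//B3LYP-D3(BJ)/def2-SVP in the gas phase, in enthalpy, above the reactant at its lowest located minimum. The calculation then has a 33.6 kcal/mol barrier at ωB97M-V/def2-TZVP//B3LYP-D3(BJ)/def2-SVP in the gas phase, in free energy (harmonic, 1 atm), above the reactant at its lowest located minimum.

The treatment of low modes after Grimme gives each vibration an entropy between that of a harmonic oscillator and that of a free rotor, closer to the rotor the softer the vibration, while zero-point energy and enthalpy stay harmonic. This treatment yields a 33.5 kcal/mol barrier at ωB97M-V/def2-TZVP//B3LYP-D3(BJ)/def2-SVP in the gas phase, in free energy (low modes after Grimme, 1 atm), above the reactant at its lowest located minimum. A change of standard state comes at the end of the series, with a 33.6 kcal/mol barrier at ωB97M-V/def2-TZVP//B3LYP-D3(BJ)/def2-SVP in the gas phase, in free energy (harmonic, 1 M), above the reactant at its lowest located minimum. Its counterpart is a 33.5 kcal/mol barrier at ωB97M-V/def2-TZVP//B3LYP-D3(BJ)/def2-SVP in the gas phase, in free energy (low modes after Grimme, 1 M), above the reactant at its lowest located minimum.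

What does the level of theory do on the same geometries? Keeping the structures of the saddle point and of the minima on both sides as B3LYP-D3(BJ)/def2-SVP gave them, the barrier in electronic energy above the reactant at its lowest located minimum in the gas phase is 31.0 kcal/mol at B3LYP-D3(BJ)/def2-SVP, 30.8 kcal/mol at B3LYP-D3(BJ)/6-31G(d), 36.1 kcal/mol at M06-2X/6-31G(d), 37.5 kcal/mol at PBE0-D3(BJ)/def2-SVP and 36.8 kcal/mol at ωB97M-V/def2-TZVP. For the same functional with another basis set, going from B3LYP-D3(BJ)/def2-SVP to B3LYP-D3(BJ)/6-31G(d)//B3LYP-D3(BJ)/def2-SVP, in electronic energy in the gas phase, moves the barrier, counted from the reactant at its lowest located minimum, by 0.2 kcal/mol: the two values count as about the same. With the basis set kept and the functional changed, going from B3LYP-D3(BJ)/def2-SVP to PBE0-D3(BJ)/def2-SVP//B3LYP-D3(BJ)/def2-SVP, in electronic energy in the gas phase, raises the barrier, counted from the reactant at its lowest located minimum, by 6.5 kcal/mol. With both changed, going from B3LYP-D3(BJ)/def2-SVP to M06-2X/6-31G(d)//B3LYP-D3(BJ)/def2-SVP, in electronic energy in the gas phase, raises the barrier, counted from the reactant at its lowest located minimum, by 5.1 kcal/mol.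

Where does the step lead? The step shows a 0.4 kcal/mol reaction energy at B3LYP-D3(BJ)/def2-SVP in the gas phase, in electronic energy, between the minima at the two ends of the path. The path also has a 3.8 kcal/mol reaction energy at ωB97M-V/def2-TZVP//B3LYP-D3(BJ)/def2-SVP in the gas phase, in electronic energy, between the minima at the two ends of the path. The reaction further carries a 7.3 kcal/mol reaction energy at ωB97M-V/def2-TZVP//B3LYP-D3(BJ)/def2-SVP in the gas phase, in electronic energy, between the separate, relaxed molecules of the two sides. The blind forecast of -18.0 kcal/mol for the reaction energy in electronic energy between the separate, relaxed molecules of the two sides at ωB97M-V/def2-TZVP//B3LYP-D3(BJ)/def2-SVP in the gas phase turned out 25.3 kcal/mol too low.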